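`C[C:5]1=[CH:7][CH:8]=[CH:6]C1.c1coc([CH:2]=[O:4])n1`

Read as drawn, the diene is a five-membered ring with a methyl group on C5, one end of the diene. The other end, C6, carries only hydrogen, and a ring methylene links it back to C5. The partner is an aldehyde whose carbonyl carbon C2 bears an oxazole ring, attached through the ring carbon between oxygen and nitrogen. The step as drawn is `C[C:5]1=[CH:7][CH:8]=[CH:6]C1.c1coc([CH:2]=[O:4])n1>>C[C@@:5]12C[C@@H:6]([CH:8]=[CH:7]1)[C@H:2](c1ncco1)[O:4]2`.

The step drawn here, read from left to right, is a hetero-Diels-Alder reaction of a diene with a heterodienophile.

Two bonds form, C6-C2 and C5-O4. C2-O4, C6-C8 and C7-C5 each drop to a single bond, and C8-C7 rises to a double bond. The path runs through an exo transition state in which the reacting atoms form a ring of six atoms.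

The forecaster reasoned that the oxazole ring would activate the aldehyde somewhat. It expected that the carbonyl pi bond would still be a poor dienophile next to an alkene, and that the barrier would stand above that of the all-carbon case. The forecaster reasoned that trading a carbonyl pi bond and an alkene pi bond for two single bonds should release energy. It expected less release than in the all-carbon case because a strong carbonyl pi bond would be lost. It also thought that an ether at the methyl-bearing carbon would add some stabilization.

What follows is electronic energy at ωB97M-V/def2-TZVP on geometries from B3LYP-D3(BJ)/def2-SVP in the gas phase, with each barrier counted from the separated molecules, wherever nothing else is named. The calculation finds a barrier that comes to 14.6 kcal/mol above the separated molecules, in electronic energy at ωB97M-V/def2-TZVP//B3LYP-D3(BJ)/def2-SVP in the gas phase. The blind forecast of 23.0 kcal/mol for the barrier in electronic energy above the separated molecules at ωB97M-V/def2-TZVP//B3LYP-D3(BJ)/def2-SVP in the gas phase came out 8.4 kcal/mol too high.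

Zero-point energy enters as a barrier that comes to 16.4 kcal/mol above the separated molecules, in electronic energy with zero-point energy at ωB97M-V/def2-TZVP//B3LYP-D3(BJ)/def2-SVP in the gas phase. Enthalpy then shows a barrier that comes to 15.7 kcal/mol above the separated molecules, in enthalpy at ωB97M-V/def2-TZVP//B3LYP-D3(BJ)/def2-SVP in the gas phase. Free energy brings a barrier that comes to 29.6 kcal/mol above the separated molecules, in free energy (harmonic, 1 atm) at ωB97M-V/def2-TZVP//B3LYP-D3(BJ)/def2-SVP in the gas phase. Low modes treated after Grimme bring a barrier that comes to 30.2 kcal/mol above the separated molecules, in free energy (low modes after Grimme, 1 atm) at ωB97M-V/def2-TZVP//B3LYP-D3(BJ)/def2-SVP in the gas phase. The standard state names the reference concentration or pressure to which the free energy of each dissolved species is referred. The molar reference gives a barrier that comes to 27.7 kcal/mol above the separated molecules, in free energy (harmonic, 1 M) at ωB97M-V/def2-TZVP//B3LYP-D3(BJ)/def2-SVP in the gas phase. The low-mode treatment on that same reference gives a barrier that comes to 28.3 kcal/mol above the separated molecules, in free energy (low modes after Grimme, 1 M) at ωB97M-V/def2-TZVP//B3LYP-D3(BJ)/def2-SVP in the gas phase.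

All of these count from the separated molecules. The partners also form a complex, a minimum of its own at the reactant end of the path. Counted from it, the saddle point stands at a barrier that comes to 18.8 kcal/mol above the complex of the two partners, in electronic energy at ωB97M-V/def2-TZVP//B3LYP-D3(BJ)/def2-SVP in the gas phase. In free energy the same start gives a barrier that comes to 22.5 kcal/mol above the complex of the two partners, in free energy (harmonic, 1 atm) at ωB97M-V/def2-TZVP//B3LYP-D3(BJ)/def2-SVP in the gas phase. Counted from the complex of the two partners the barrier in electronic energy at B3LYP-D3(BJ)/def2-SVP in the gas phase is 6.6 kcal/mol higher than counted from the separated molecules. Keep basis-set superposition in mind: with a double-zeta basis, partners that sit close use each other's basis functions, so the complex and the saddle point both come out a few kcal/mol too low relative to the separated molecules.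

The step ends at a reaction energy that comes to -15.3 kcal/mol between the separate, relaxed molecules of the two sides, in electronic energy at ωB97M-V/def2-TZVP//B3LYP-D3(BJ)/def2-SVP in the gas phase. The blind forecast of -15.0 kcal/mol for the reaction energy in electronic energy between the separate, relaxed molecules of the two sides at ωB97M-V/def2-TZVP//B3LYP-D3(BJ)/def2-SVP in the gas phase came out 0.3 kcal/mol too high, which counts as a hit. The path closes with a reaction energy that comes to -11.0 kcal/mol between the minima at the two ends of the path, in electronic energy at ωB97M-V/def2-TZVP//B3LYP-D3(BJ)/def2-SVP in the gas phase. Beside it stands a reaction energy that comes to -4.2 kcal/mol between the minima at the two ends of the path, in electronic energy at B3LYP-D3(BJ)/def2-SVP in the gas phase.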